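Read the groups off the drawing: `C[CH3:1].C[N+:9](C)(CN)[O-:2]>>C[CH2:1][OH:2].C[N:9](C)CN`. C1 is one carbon of `C[CH3:1]`. It carries H1 and two further hydrogens, and its only carbon neighbour is a methyl group. N9 in `C[N+:9](C)([O-:2])CN` has a formal plus charge and carries two methyl groups, an aminomethyl group and O2, and O2 has the formal minus charge. On the right of the arrow, O2 is bonded to C1 and to the former H1 in `C[CH2:1][OH:2]`, and N9 is neutral in `C[N:9](C)CN`, still with its two methyl groups and its aminomethyl group. So two bonds form, O2-H1 and C1-O2, and two break, N9-O2 and C1-H1, all in the same step.

The saddle point and the minima on both sides were optimised at B3LYP-D3(BJ)/def2-SVP in gas phase. Every other level here is a single point on those geometries. For the numbers, unless something else is named, an energy here is an electronic energy at B3LYP-D3(BJ)/def2-SVP in the gas phase, and a barrier is counted from the separated molecules.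

Open questions for this one saddle point. How high does it lie above the separated molecules? What happens to that barrier at B3LYP/def2-SVP, and what happens at M06-2X/def2-TZVP?

Start with the shifts, taking the level with the same basis set as the geometry's own level. Here, going from B3LYP-D3(BJ)/def2-SVP to B3LYP/def2-SVP//B3LYP-D3(BJ)/def2-SVP, in electronic energy in the gas phase, raises the barrier, counted from the separated molecules, by 2.4 kcal/mol. The remaining level differs in both functional and basis set, and for that one, going from B3LYP-D3(BJ)/def2-SVP to M06-2X/def2-TZVP//B3LYP-D3(BJ)/def2-SVP, in electronic energy in the gas phase, raises the barrier, counted from the separated molecules, by 13.7 kcal/mol.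

Now the barriers themselves, in that same order of levels: on the geometries optimised at B3LYP-D3(BJ)/def2-SVP, the saddle point's and those of the minima on both sides, the barrier in electronic energy above the separated molecules in the gas phase comes to 41.5 kcal/mol at B3LYP-D3(BJ)/def2-SVP, 43.9 kcal/mol at B3LYP/def2-SVP and 55.2 kcal/mol at M06-2X/def2-TZVP.

What separates the two sides of the arrow once every molecule has relaxed on its own? The calculation gives a -37.7 kcal/mol reaction energy in electronic energy between the separate, relaxed molecules of the two sides at B3LYP-D3(BJ)/def2-SVP in the gas phase. Next comes a -39.1 kcal/mol reaction energy in electronic energy between the separate, relaxed molecules of the two sides at B3LYP/def2-SVP//B3LYP-D3(BJ)/def2-SVP in the gas phase. The last entry for this step is a -37.5 kcal/mol reaction energy in electronic energy between the separate, relaxed molecules of the two sides at M06-2X/def2-TZVP//B3LYP-D3(BJ)/def2-SVP in the gas phase.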